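At the reactant end of the path every atom still carries the bonds drawn on the left of `C/[N+:4]([O-:7])=[CH:8]/c1ccccc1Cl.FC(F)[C:6]#[CH:9]>>C[N:4]1[O:7][C:6](C(F)F)=[CH:9][C@H:8]1c1ccccc1Cl`. As drawn, from left to right, this step is a 1,3-dipolar cycloaddition of a nitrone to an alkyne.

Take the left side atom by atom. N4 bears a methyl group and a formal positive charge, and it is bonded to O7, which bears the formal negative charge. N4 is double-bonded to C8, and C8 carries one hydrogen and a benzene ring with a chlorine on the ring carbon next to the point of attachment. In the second molecule C6 and C9 are joined by a triple bond; C6 bears the difluoromethyl group and C9 bears one hydrogen.

On the right side C8 is bonded to C9 and O7 to C6, so these two bonds form. Each end of the triple bond gains a partner: C9 goes to C8 and C6 goes to O7. N4, O7, C6, C9 and C8 make up a five-membered ring in the drawn product. C8-N4 drops to a single bond, and C9-C6 is drawn there as a double bond. O7 ends up bonded to both N4 and C6, and neither O7 nor N4 carries a formal charge on the right. C9 and C8 each keep their hydrogen, and C8 is drawn as a stereocentre.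

Two conventions hold from here on. The setting, unless another is named: electronic energy, B3LYP-D3(BJ)/def2-SVP, the gas phase, with a barrier measured from the complex of the two partners. The bond orders are of Wiberg's kind, in the IAO basis.

The pairs of atoms to watch along the path are C8 with C9 and O7 with C6. Where does the transition state lie? The transition state is reached at 44% of the stretch of the path in which the bonds change. Now to C8-C9 and O7-C6 at that place: at 44% of the stretch of the path in which the bonds change, the electronic energy at B3LYP-D3(BJ)/def2-SVP in the gas phase is 17.2 kcal/mol above the complex of the two partners, with C8-C9 at 2.18 Å (bond order 0.35), O7-C6 at 2.06 Å (0.33).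

Is this transition state early or late? At the transition state the two forming bonds stand, on average, at 33% of their change in bond order; under 40% counts as early and over 60% as late, so it is early; the per cent of the stretch measures something else, the place on the way. The path runs in one stage.

How high is the barrier to reach the transition state? The climb comes out as a 17.2 kcal/mol barrier at B3LYP-D3(BJ)/def2-SVP in the gas phase, in electronic energy, above the complex of the two partners, and right beside it stands a 17.9 kcal/mol barrier at ωB97M-V/def2-TZVP//B3LYP-D3(BJ)/def2-SVP in the gas phase, in electronic energy, above the complex of the two partners.

Beyond the transition state, what has become of C8-C9 and O7-C6? At 96% of the stretch of the path in which the bonds change, the electronic energy at B3LYP-D3(BJ)/def2-SVP in the gas phase is 23.8 kcal/mol below the complex of the two partners, with C8-C9 at 1.59 Å (bond order 0.93), O7-C6 at 1.46 Å (0.96).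

At 96% of that stretch the path is not yet at its end: the energy there lies 14.0 kcal/mol above the minimum at the product end of the path. The calculation gives a reaction energy of -37.8 kcal/mol at B3LYP-D3(BJ)/def2-SVP in the gas phase, in electronic energy, between the minima at the two ends of the path.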